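The question: how far does the barrier of the step below differ from level to level of theory?

The azide `CC(C)[N:1]=[N+:6]=[N-:8]` carries the isopropyl group on N1. N6, in the middle of its chain, bears the formal plus charge, and the terminal N8 bears the formal minus charge. The nitrile `COC(=O)[C:3]#[N:7]` carries the ester group on C3, and N7 at its other end bears no group. The step as drawn is `CC(C)[N:1]=[N+:6]=[N-:8].COC(=O)[C:3]#[N:7]>>COC(=O)[c:3]1[n:1](C(C)C)[n:6][n:8][n:7]1`. The step drawn here, read from left to right, is a 1,3-dipolar cycloaddition of an organic azide to a nitrile.

Two bonds form. N1-C3 joins the two atoms that carry groups, and N8-N7 joins two atoms that carry none. The product `COC(=O)c1nnnn1C(C)C` has a ring of five atoms, four nitrogens and one carbon, with the isopropyl group on a ring nitrogen and the ester group on the ring carbon.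

The saddle point of this step and the minima on both sides were optimised at B3LYP-D3(BJ)/def2-SVP. Three other levels enter as single points on those structures: B3LYP-D3(BJ)/6-31G(d), B3LYP-D3(BJ)/def2-TZVP and PBE0-D3(BJ)/def2-TZVP. What does going to each of them do to the barrier? How high is the barrier at each level? And what reaction energy comes with each?

Unless something else is named, an energy here is an electronic energy at B3LYP-D3(BJ)/def2-SVP in the gas phase, and a barrier is counted from the separated molecules.

Take the two levels with another basis set first: in electronic energy in the gas phase, the change from B3LYP-D3(BJ)/def2-SVP to B3LYP-D3(BJ)/6-31G(d)//B3LYP-D3(BJ)/def2-SVP moves the barrier, counted from the separated molecules, by 0.2 kcal/mol, which counts as about the same. The second of these comes next, and in electronic energy in the gas phase, the change from B3LYP-D3(BJ)/def2-SVP to B3LYP-D3(BJ)/def2-TZVP//B3LYP-D3(BJ)/def2-SVP raises the barrier, counted from the separated molecules, by 5.2 kcal/mol. The last level brings another functional: in electronic energy in the gas phase, the change from B3LYP-D3(BJ)/def2-SVP to PBE0-D3(BJ)/def2-TZVP//B3LYP-D3(BJ)/def2-SVP raises the barrier, counted from the separated molecules, by 3.4 kcal/mol.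

Now to the barriers themselves. In the calculation, keeping the structures of the saddle point and of the minima on both sides as B3LYP-D3(BJ)/def2-SVP gave them, the barrier in electronic energy above the separated molecules in the gas phase is 14.0 kcal/mol at B3LYP-D3(BJ)/def2-SVP, 13.8 kcal/mol at B3LYP-D3(BJ)/6-31G(d), 19.2 kcal/mol at B3LYP-D3(BJ)/def2-TZVP and 17.4 kcal/mol at PBE0-D3(BJ)/def2-TZVP.

The energy of the whole step remains. The optimisation itself yields a reaction energy in electronic energy between the separate, relaxed molecules of the two sides at B3LYP-D3(BJ)/def2-SVP in the gas phase that comes to -39.8 kcal/mol. The first single point yields a reaction energy in electronic energy between the separate, relaxed molecules of the two sides at B3LYP-D3(BJ)/6-31G(d)//B3LYP-D3(BJ)/def2-SVP in the gas phase that comes to -40.6 kcal/mol. The second single point gives a reaction energy in electronic energy between the separate, relaxed molecules of the two sides at B3LYP-D3(BJ)/def2-TZVP//B3LYP-D3(BJ)/def2-SVP in the gas phase that comes to -32.4 kcal/mol. The third single point gives a reaction energy in electronic energy between the separate, relaxed molecules of the two sides at PBE0-D3(BJ)/def2-TZVP//B3LYP-D3(BJ)/def2-SVP in the gas phase that comes to -44.2 kcal/mol.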